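At the saddle point of the step `C/[CH:7]=[N:9]\O.C[C:5](=O)[NH2:8]>>C[C:5](=O)[N:9](O)[C@@H:7](C)[NH2:8]`, the reacting atoms C5, N8, C7 and N9 form a ring of four atoms. The class of this step gathers steps that start from two molecules, drawn from a public data set and recomputed at one level, in each of which, as here, two carbon-nitrogen bonds form, a carbon-nitrogen bond breaks and a carbon-nitrogen double bond becomes a single bond. The sorting looks at the changing bonds and at which of them share an atom, at nothing beyond in the molecules; the members hold up to 10 non-hydrogen atoms. One partner is acetaldehyde oxime, `C/[CH:7]=[N:9]\O`: C7 carries a methyl group and a hydrogen atom and is doubly bonded to N9, and N9 carries a hydroxyl group. The other partner is acetamide, `C[C:5](=O)[NH2:8]`: the carbonyl carbon C5 carries a methyl group and a doubly bonded oxygen atom, and the amide nitrogen N8, bonded to C5, carries two hydrogen atoms. Both partners are drawn neutral, and each contributes one carbon and one nitrogen to the reacting atoms. C5-N8 breaks, which separates the acetyl group from the amino group of the amide. N8-C7 forms, placing the amino group on the oxime carbon, and C5-N9 forms, placing the acetyl group on the oxime nitrogen. C7-N9 drops to a single bond. The product, `C[C:5](=O)[N:9](O)[C@@H:7](C)[NH2:8]`, is a hydroxamic acid: N9 now bears the acetyl group, the hydroxyl group and C7, and C7, a stereocentre as drawn, bears the amino group, a methyl group, a hydrogen atom and N9. Measured from the separated molecules, the two barriers share one level, B3LYP-D3(BJ)/def2-SVP, which also gave geometries and harmonic frequencies; each gas counts as ideal, 1 atm, 298.15 K; in this class two molecules meet at the saddle point. A Gibbs free energy of activation adds to the electronic barrier the changes in zero-point energy, thermal enthalpy and, times minus the temperature, entropy. In electronic energy the barrier is 43.3 kcal/mol, in free energy 60.1 kcal/mol: this step's correction comes to +16.8 kcal/mol. The entropy term alone comes to +16.9 kcal/mol: at the saddle point two molecules move as one unit, and free motion has turned into vibration. In the 102 steps counted for this class the median correction is +13.9 kcal/mol, four in five from +12.0 kcal/mol to +15.1 kcal/mol; this step's correction lies over that range. With only the electronic barrier of a further step in hand: add 13.9 kcal/mol, keep 1.9 kcal/mol as margin; at least four of five counted steps lay inside. Here: 43.3 kcal/mol plus 13.9 kcal/mol makes 57.2 kcal/mol, against 60.1 kcal/mol computed: 2.9 kcal/mol apart, outside the margin.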